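The step starts from an open chain with two unsaturated ends, drawn with its reacting atoms labelled as `OC[C:9](COC/[CH:8]=[CH:7]/[CH:6]=[CH2:1])=[CH2:2]>>OC[C@@:9]12COC[C@@H:8]1[CH:7]=[CH:6][CH2:1][CH2:2]2`. C9 carries a hydroxymethyl group and a double bond to the methylene end C2. C8 stands at the head of two conjugated double bonds, which run through C7 and C6 to the methylene end C1. A three-atom link of methylene, ether oxygen and methylene joins C9 to C8.

The step drawn here, read from left to right, is an intramolecular Diels-Alder reaction.

As drawn, C1-C2 and C8-C9 form in the same step. The link closes a five-membered ring, and a six-membered ring closes through C1, C2, C9, C8, C7 and C6. C6-C7 rises to a double bond, while C1-C6, C7-C8 and C2-C9 each drops to a single bond. The transition state treated here is cis: at the saddle point, the two atoms on C8 and C9 that lie in neither ring are on the same side of C8-C9.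

The forecaster reasoned that the unactivated diene and the simple alkene offered no strong electronic bias toward a low barrier. It reasoned that proximity through the tether would help. It expected the substituted C9 to add some cost as the five-membered ring closed. The forecaster reasoned that turning two pi bonds into two sigma bonds should be exothermic, with some offset from the new ring and the quaternary centre at C9.

The setting, unless another is named: electronic energy, ωB97M-V/def2-TZVP//B3LYP-D3(BJ)/def2-SVP, the gas phase, with a barrier measured from the reactant at its lowest located minimum. For the saddle point, the calculation finds a barrier of 25.9 kcal/mol above the reactant at its lowest located minimum, in electronic energy at ωB97M-V/def2-TZVP//B3LYP-D3(BJ)/def2-SVP in the gas phase. On the height of this climb, the blind forecast of 25.0 kcal/mol for the barrier in electronic energy above the reactant at its lowest located minimum at ωB97M-V/def2-TZVP//B3LYP-D3(BJ)/def2-SVP in the gas phase was 0.9 kcal/mol too low, which counts as a hit.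

The next kind of energy brings in the vibrations, and the path then shows a barrier of 26.6 kcal/mol above the reactant at its lowest located minimum, in electronic energy with zero-point energy at ωB97M-V/def2-TZVP//B3LYP-D3(BJ)/def2-SVP in the gas phase. The enthalpy of activation is the heat content of the saddle point minus that of the reactant, with zero-point and thermal energy included. For that quantity the computed path has a barrier of 25.2 kcal/mol above the reactant at its lowest located minimum, in enthalpy at ωB97M-V/def2-TZVP//B3LYP-D3(BJ)/def2-SVP in the gas phase. Free energy comes next, with a barrier of 29.8 kcal/mol above the reactant at its lowest located minimum, in free energy (harmonic, 1 atm) at ωB97M-V/def2-TZVP//B3LYP-D3(BJ)/def2-SVP in the gas phase. With the low modes treated separately, the value is a barrier of 28.7 kcal/mol above the reactant at its lowest located minimum, in free energy (low modes after Grimme, 1 atm) at ωB97M-V/def2-TZVP//B3LYP-D3(BJ)/def2-SVP in the gas phase. The standard state is the last thing varied among the kinds of energy, and the two free energies become a barrier of 29.8 kcal/mol above the reactant at its lowest located minimum, in free energy (harmonic, 1 M) at ωB97M-V/def2-TZVP//B3LYP-D3(BJ)/def2-SVP in the gas phase and a barrier of 28.7 kcal/mol above the reactant at its lowest located minimum, in free energy (low modes after Grimme, 1 M) at ωB97M-V/def2-TZVP//B3LYP-D3(BJ)/def2-SVP in the gas phase.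

The level of theory is the other thing varied, on the same geometries. On the geometries optimised at B3LYP-D3(BJ)/def2-SVP, the saddle point's and those of the minima on both sides, the barrier in electronic energy above the reactant at its lowest located minimum in the gas phase comes to 20.3 kcal/mol at B3LYP-D3(BJ)/def2-SVP, 27.0 kcal/mol at B3LYP/6-31G(d), 27.0 kcal/mol at ωB97X-D/def2-TZVP and 25.9 kcal/mol at ωB97M-V/def2-TZVP. Taken as a shift, with B3LYP-D3(BJ)/def2-SVP as the reference, B3LYP/6-31G(d)//B3LYP-D3(BJ)/def2-SVP gives a barrier, counted from the reactant at its lowest located minimum, that is 6.7 kcal/mol higher, in electronic energy in the gas phase. In the same comparison, with B3LYP-D3(BJ)/def2-SVP as the reference, ωB97X-D/def2-TZVP//B3LYP-D3(BJ)/def2-SVP gives a barrier, counted from the reactant at its lowest located minimum, that is 6.7 kcal/mol higher, in electronic energy in the gas phase.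

What remains is where the step leads. The step ends with a -41.0 kcal/mol reaction energy between the minima at the two ends of the path, in electronic energy at ωB97M-V/def2-TZVP//B3LYP-D3(BJ)/def2-SVP in the gas phase. The path also has a -36.2 kcal/mol reaction energy between the minima at the two ends of the path, in electronic energy at B3LYP-D3(BJ)/def2-SVP in the gas phase. The comparison of separate minima yields a -39.8 kcal/mol reaction energy between the reactant and the product, each at its lowest located minimum, in electronic energy at ωB97M-V/def2-TZVP//B3LYP-D3(BJ)/def2-SVP in the gas phase. The blind forecast of -35.0 kcal/mol for the reaction energy in electronic energy between the reactant and the product, each at its lowest located minimum at ωB97M-V/def2-TZVP//B3LYP-D3(BJ)/def2-SVP in the gas phase was 4.8 kcal/mol too high.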